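Pair to keep straight, so start from the drawing. In `[CH2:1]=[C:9](C)[C:8](=[CH2:6])F` the fluorine sits on C8 and the methyl group on C9, the two inner carbons of the diene, while the methylene ends C6 and C1 carry no group at all. In `[O:5]=[CH:3]C(F)F` the difluoromethyl group sits directly on the carbonyl carbon C3, and O5 is bonded to C3 alone. The 3,5-difluorophenyl member swaps that aldehyde for `[O:5]=[CH:3]c1cc(F)cc(F)c1`, with the aryl group on C3, and the diene stays as it was. The one change stands on C3, an atom that gains a bond.

The whole step for the difluoromethyl member: `C[C:9](=[CH2:1])[C:8](F)=[CH2:6].FC(F)[CH:3]=[O:5]>>C[C:9]1=[C:8](F)[CH2:6][C@H:3](C(F)F)[O:5][CH2:1]1`. Here C6-C3 forms and C1-O5 forms. C3-O5 drops to a single bond, C6-C8 and C9-C1 each drop to a single bond, and C8-C9 rises to a double bond. The product `CC1=C(F)C[C@H](C(F)F)OC1` has a ring of six atoms.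

The forecaster judged that the aldehyde would control the barrier. The forecaster reasoned that the difluoromethyl group would leave C3 strongly electrophilic with no conjugation to offset it. The forecaster expected conjugation to stabilize the aryl aldehyde, and it reasoned that part of this would have to be given up as C3 rehybridized. The forecaster concluded that the difluoromethyl member would have the lower barrier and guessed a size for the gap.

Unless the sentence names something else, read every energy as electronic energy at ωB97M-V/def2-TZVP on geometries from B3LYP-D3(BJ)/def2-SVP in the gas phase and every barrier as measured from the separated molecules. On the order of the pair: the blind forecast that the difluoromethyl member would have the lower barrier holds: the barrier in electronic energy above the separated molecules at ωB97M-V/def2-TZVP//B3LYP-D3(BJ)/def2-SVP in the gas phase for the difluoromethyl member, 19.0 kcal/mol, is lower than that for the 3,5-difluorophenyl member, 23.0 kcal/mol. The blind forecast of 3.0 kcal/mol for the gap by which the difluoromethyl member would lie below the other, both barriers taken in electronic energy above the separated molecules at ωB97M-V/def2-TZVP//B3LYP-D3(BJ)/def2-SVP in the gas phase, came out 1.0 kcal/mol too small, which counts as a hit. In the calculation, the barrier in electronic energy above the separated molecules at ωB97M-V/def2-TZVP//B3LYP-D3(BJ)/def2-SVP in the gas phase of the 3,5-difluorophenyl member lies 4.0 kcal/mol above that of the difluoromethyl member.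

Now the transition states. Each member's is endo, its reacting atoms forming a ring of six. The group sits on C3. The next bond to ask about is C6-C3, then C1-O5. By bond order is meant the Wiberg bond order in the IAO basis, by charge the IAO charge, at B3LYP-D3(BJ)/def2-SVP. For this pair of bonds, C6-C3 is further along than C1-O5 at the transition state of the difluoromethyl member. Now both members side by side: the two members are about the same in the mean share of their change in bond order that the two forming bonds have made, the charge on C6, the charge on C1, the charge on C3 and the charge on O5, all at the transition state. How evenly the two forming bonds change is a separate question, and here the synchronicity at the transition state of the 3,5-difluorophenyl member, 0.89, is larger than that at the transition state of the difluoromethyl member, 0.75.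

Then the end of the path, with the ring closed: the reaction energy in electronic energy between the separate, relaxed molecules of the two sides at ωB97M-V/def2-TZVP//B3LYP-D3(BJ)/def2-SVP in the gas phase for the 3,5-difluorophenyl member, -26.0 kcal/mol, is higher than that for the difluoromethyl member, -34.1 kcal/mol. A last note on the two barriers: the barrier in electronic energy above the separated molecules at B3LYP-D3(BJ)/def2-SVP in the gas phase for the difluoromethyl member, 12.7 kcal/mol, is lower than that for the 3,5-difluorophenyl member, 17.7 kcal/mol.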